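`F[C:1](=[CH2:5])[CH:2]=[O:3].CCO[CH:8]=[CH2:9]>>CCO[C@H:8]1[O:3][CH:2]=[C:1](F)[CH2:5][CH2:9]1`

`Cl[C:1](=[CH2:5])[CH:2]=[O:3].CCO[CH:8]=[CH2:9]>>CCO[C@H:8]1[O:3][CH:2]=[C:1](Cl)[CH2:5][CH2:9]1`

The two reactions drawn here belong to one class: read from left to right, each is a hetero-Diels-Alder reaction of a heterodiene with an alkene.

One atom separates the two drawings: the fluoro member carries fluorine on C1, and the chloro member carries chlorine there. Everything else in the drawings is the same. The halogen-bearing molecule in each is an unsaturated aldehyde, and its four-atom heterodiene runs C5, C1, C2, O3. C5 is a methylene end, double-bonded to C1, and C2 is the aldehyde carbon, double-bonded to O3. The partner in both reactions is ethyl vinyl ether, with an ethoxy group on C8 of the C8-C9 double bond and C9 as a methylene end. Two bonds form in the same step: C5-C9 and O3-C8. No bond breaks. C5-C1, C2-O3 and C9-C8 each drop to a single bond, and C1-C2 rises to a double bond. The halogen stands on C1, which gains no new bond but lies directly next to C5, an atom that gains one. The products are six-membered cyclic ethers, dihydropyrans, whose ring runs O3, C2, C1, C5, C9, C8. Each keeps the ethoxy group on C8 and its halogen on C1, now a ring alkene carbon.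

No structure is optimised anew for the other kind of energy: geometries and harmonic frequencies are those of B3LYP-D3(BJ)/def2-SVP; every barrier below is computed at B3LYP-D3(BJ)/def2-SVP in the gas phase; a barrier means, for both members, the height above the separated molecules; a gap is called only where it is larger than 1.0 kcal/mol; to get the zero-point-corrected energy, the harmonic vibrations' zero-point energy is added to the electronic energy.

In electronic energy the barrier is 11.7 kcal/mol for the fluoro member and 8.2 kcal/mol for the chloro member; the chloro member's is the lower by 3.5 kcal/mol.

In the zero-point-corrected energy, the fluoro member has a barrier of 13.5 kcal/mol and the chloro member one of 10.1 kcal/mol; the gap is 3.4 kcal/mol, and the lower barrier is the chloro member's.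

Between electronic energy and the zero-point-corrected energy the two barriers move by +1.8 kcal/mol (the fluoro member) and +1.9 kcal/mol (the chloro member); the gap, the chloro member's barrier less the fluoro member's, goes from -3.5 kcal/mol to -3.4 kcal/mol: a move of 0.1 kcal/mol.

Taking the counted pairs of the class together, 110 pairs of 138 reactions, a single barrier moves by a median of 1.7 kcal/mol, the gap of a pair by a median of 0.2 kcal/mol, signs left aside; eight of ten gaps stay within 0.2 kcal/mol; the order that is called in electronic energy, in 65 pairs, stands in the zero-point-corrected energy in 64, is turned round in none and is too close to call in 1; the count takes in this pair too.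

Turning to a further pair of the class, the gap in electronic energy stands for the gap in the zero-point-corrected energy, give or take 0.2 kcal/mol in eight cases of ten; a single barrier is another matter: its median move, 1.7 kcal/mol, is at least twice the gap's, 0.2 kcal/mol; the 0.2 kcal/mol comes from the spread of the gaps' moves and says nothing of the error of the harmonic treatment.

The gap of this pair moves by 0.1 kcal/mol, which lies within the 0.2 kcal/mol that covers eight cases of ten; the pair's order holds: the chloro member has the lower barrier in electronic energy and in the zero-point-corrected energy.

How often such an estimate holds was counted on some computed cases of the class; for further cases it may hold less often.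

Outside that comparison, on the same geometries, the more reliable ωB97M-V/def2-TZVP gives electronic barriers of 19.8 kcal/mol for the fluoro member and 15.6 kcal/mol for the chloro member.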